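The exam question: trace the step below along its path, then state where its transition state lies and how its bond changes are ordered.

The reaction as drawn is `C[c:4]1nc[cH:1][n:7][n:3]1.COB(OC)[C:8]#[CH:5]>>COB(OC)[c:8]1[cH:1]cn[c:4](C)[cH:5]1.[N:7]#[N:3]`. One partner, `Cc1nccnn1`, is a six-membered ring with three nitrogen atoms. The other partner, `C#CB(OC)OC`, is a terminal alkyne with a boron atom on it, and that boron atom carries two methoxy groups.

Now the labels. In the ring, C4 carries the methyl group and is bonded to N3. C1 carries a hydrogen and is bonded to N7, and N3 and N7 are bonded to each other. Between C4 and C1, on the other side of the ring, lie the third nitrogen atom and a carbon atom that bears a hydrogen. In the alkyne, C8 carries the boron atom and C5 carries the terminal hydrogen.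

Two new carbon-carbon bonds are drawn: C4-C5 forms and C1-C8 forms. Two ring bonds are drawn as lost: C4-N3 breaks and N7-C1 breaks. N3 and N7 leave as `N#N`. The new ring of `COB(OC)[c:8]1[cH:1]cn[c:4](C)[cH:5]1` contains C1, C8, C5 and C4, with the boron atom on C8 and the methyl group on C4.

The step drawn here, read from left to right, is a Diels-Alder reaction of a triazine or pyridazine with an alkyne in which dinitrogen leaves in the same kinetic step. From the saddle point the path followed at this level leads down to the aromatic ring and dinitrogen and passes the bicyclic adduct's geometry without stopping at a minimum.

The structures leave two matters open, the place of the transition state and the sequence of the bond changes, and the path has to settle both. Charges are IAO charges and bond orders are Wiberg bond orders in the IAO basis. Unless something else is named, an energy here is an electronic energy at B3LYP-D3(BJ)/def2-SVP in the gas phase and a barrier is counted from the complex of the two partners. The path runs in two stages through a single transition state, with no minimum between them.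

Where does the transition state lie? The transition state comes at 16% of the stretch of the path in which the bonds change.

How high is the climb to it? The climb comes out as a barrier of 25.7 kcal/mol above the complex of the two partners, in electronic energy at B3LYP-D3(BJ)/def2-SVP in the gas phase. Beside it stands a barrier of 26.8 kcal/mol above the complex of the two partners, in electronic energy at ωB97M-V/def2-TZVP//B3LYP-D3(BJ)/def2-SVP in the gas phase.

How much of the bond change has taken place at the transition state? The four forming and breaking bonds have made 22% of their change in bond order at the transition state, on average: by that measure (under 40% early, over 60% late) it is early; where it lies on the way, in per cent of the stretch, is another measure.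

Look there at C4, which carries one forming and one breaking bond, and at C1, which carries the other pair: 16% into the stretch of the path in which the bonds change, the electronic energy at B3LYP-D3(BJ)/def2-SVP in the gas phase stands at 25.7 kcal/mol above the complex of the two partners; C4-C5 is 2.04 Å long (bond order 0.42), C1-C8 is 2.23 Å long (0.32), C4-N3 is 1.40 Å long (1.18), N7-C1 is 1.38 Å long (1.26).

Do C4-C5, C1-C8, C4-N3 and N7-C1 change together or one after the other? Along the path C4-N3 lags behind C4-C5, and along the path N7-C1 lags behind C1-C8. At C4 the calculation places the midpoints of the two bonds as follows: C4-C5 is half changed at 24% of the stretch of the path in which the bonds change, and C4-N3 is half changed at 71% of that stretch.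

Now look at C4-N3 and N7-C1: 75% into the stretch of the path in which the bonds change, the electronic energy at B3LYP-D3(BJ)/def2-SVP in the gas phase stands at 15.8 kcal/mol below the complex of the two partners; C4-C5 is 1.48 Å long (bond order 1.09), C1-C8 is 1.48 Å long (1.08), C4-N3 is 1.77 Å long (0.59), N7-C1 is 1.75 Å long (0.62).

From the point at 75% of that stretch the energy has 69.5 kcal/mol yet to fall to the minimum at the product end of the path. The calculation gives a -85.3 kcal/mol reaction energy between the minima at the two ends of the path, in electronic energy at B3LYP-D3(BJ)/def2-SVP in the gas phase.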